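Two groups stand at the reacting atoms of `Clc1ccccc1[C:8]#[N+:5][S-:3].CC(C)(C)[C:6]#[CH:1]>>CC(C)(C)[c:6]1[c:8](-c2ccccc2Cl)[n:5][s:3][cH:1]1`: an ortho-chlorophenyl ring on C8 and a tert-butyl group on C6. The step drawn here, read from left to right, is a 1,3-dipolar cycloaddition of a nitrile sulfide to an alkyne. The nitrile sulfide is a chain of three atoms, C8, N5 and S3, with a triple bond between C8 and N5 and a single bond between N5 and S3. N5 bears a formal positive charge and S3 a formal negative charge, and neither atom carries a substituent. In the aryl group, chlorine sits on the ring carbon next to the one bonded to C8. The partner is a terminal alkyne with a triple bond between C6 and C1, and C1 bears one hydrogen. The product is a neutral isothiazole, a five-membered ring. Two new bonds close that ring. C8-C6 forms between the nitrile carbon and the alkyne carbon that holds the tert-butyl group. S3-C1 forms between the terminal sulfur and the alkyne carbon that holds the hydrogen. No bond is drawn as broken on the product side. C8-N5 and C6-C1, each triple in its reactant, are ring bonds in the product. Read round the ring, the atoms run S3, N5, C8, C6, C1. The aryl and tert-butyl groups stand on adjacent ring carbons, and the carbon with the hydrogen is bonded to sulfur. The comparison is of electronic energies in the gas phase; both levels are run on one set of geometries, from B3LYP-D3(BJ)/def2-SVP; each reaction energy is taken between the separate, relaxed molecules of the two sides. The reaction energy of this step is -75.1 kcal/mol at B3LYP-D3(BJ)/def2-SVP, -83.0 kcal/mol at ωB97M-V/def2-TZVP, a shift of -7.9 kcal/mol. In this class, with 396 steps counted, the shift has a median of -6.5 kcal/mol, eight of ten from -8.3 kcal/mol to -4.7 kcal/mol; this step is among those counted and lies inside that span. On a further step of the class, the reaction energy at ωB97M-V/def2-TZVP is estimated as the one at B3LYP-D3(BJ)/def2-SVP less 6.5 kcal/mol, usually to within 1.8 kcal/mol (how far the span above reaches from its median); it is the shift's spread that the margin measures: how near either level comes to the true value is another matter. On this step: -75.1 kcal/mol less 6.5 kcal/mol gives -81.6 kcal/mol; at ωB97M-V/def2-TZVP the calculation gives -83.0 kcal/mol; 1.4 kcal/mol apart, inside the margin.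

How often such an estimate holds was counted on some computed cases of the class; for further cases it may hold less often.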